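A: How high is the barrier of this step, and how far does that number shift from one level of theory to another?

B: Start with the drawing: `CO[c:5]1o[cH:1][cH:9][cH:8]1.c1coc(C[CH:7]=[O:6])c1>>CO[C@@:5]12O[C@@H:1]([CH:9]=[CH:8]1)[C@@H:7](Cc1ccco1)[O:6]2`. In the left-hand molecule, a furan ring, C5 carries the methoxy group and sits next to the ring oxygen. C1 stands on the other side of that ring oxygen and carries a hydrogen. In the second molecule, C7 and O6 make up the aldehyde group, and C7 is attached to a methylene group that bears a second furan ring.

As drawn, from left to right, this step is a hetero-Diels-Alder reaction of a diene with a heterodienophile.

Two bonds form, C1-C7 and C5-O6. On the product side, C9-C8 is a double bond, while C1-C9 and C8-C5 are single bonds. C7-O6 drops to a single bond. C5 now carries three oxygens: the methoxy oxygen, the old ring oxygen and O6. At the saddle point the reacting atoms form a ring of six atoms, and the shape is endo.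

The saddle point and the minima on both sides were optimised at B3LYP-D3(BJ)/def2-SVP. Every other level here is a single point on those geometries. So there are two open questions. How high does the saddle point stand, and what does each level make of it?

Begin with the geometry's own level. Here the level is B3LYP-D3(BJ)/def2-SVP in the gas phase, energies are told in electronic energy and a barrier is measured from the separated molecules, save where something else is named. The calculation finds a 9.9 kcal/mol barrier in electronic energy above the separated molecules at B3LYP-D3(BJ)/def2-SVP in the gas phase. For the two sides of the step it has a reaction energy of -3.7 kcal/mol in electronic energy between the separate, relaxed molecules of the two sides at B3LYP-D3(BJ)/def2-SVP in the gas phase.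

What does B3LYP/def2-SVP give, with the same basis set in its name? On those geometries it comes to a 17.7 kcal/mol barrier in electronic energy above the separated molecules at B3LYP/def2-SVP//B3LYP-D3(BJ)/def2-SVP in the gas phase. Its figure for the two sides is a reaction energy of 3.7 kcal/mol in electronic energy between the separate, relaxed molecules of the two sides at B3LYP/def2-SVP//B3LYP-D3(BJ)/def2-SVP in the gas phase. In electronic energy in the gas phase, the change from B3LYP-D3(BJ)/def2-SVP to B3LYP/def2-SVP//B3LYP-D3(BJ)/def2-SVP raises the barrier, counted from the separated molecules, by 7.8 kcal/mol.

The remaining level, ωB97X-D/def2-TZVP, carries another functional and another basis set in its name. Here the step has a 14.8 kcal/mol barrier in electronic energy above the separated molecules at ωB97X-D/def2-TZVP//B3LYP-D3(BJ)/def2-SVP in the gas phase. For the two sides this level has a reaction energy of -3.6 kcal/mol in electronic energy between the separate, relaxed molecules of the two sides at ωB97X-D/def2-TZVP//B3LYP-D3(BJ)/def2-SVP in the gas phase. In electronic energy in the gas phase, the change from B3LYP-D3(BJ)/def2-SVP to ωB97X-D/def2-TZVP//B3LYP-D3(BJ)/def2-SVP raises the barrier, counted from the separated molecules, by 4.9 kcal/mol.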